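The question is which bonds change in the step `O=c1o[cH:7][cH:1][cH:3][c:2]1Cl.CS[C:5]#[CH:4]>>CS[C:5]1=[CH:4][C@:2]2(Cl)C(=O)O[C@H:7]1[CH:1]=[CH:3]2`, and what barrier the calculation gives for it. In `O=c1o[cH:7][cH:1][cH:3][c:2]1Cl`, a six-membered ring, C2 carries a chlorine atom and is bonded to the carbonyl carbon, while C7 carries a hydrogen atom and is bonded to the ring oxygen. In `[CH:4]#[C:5]SC`, C5 carries the methylsulfanyl group, and C4, the other end of the triple bond, carries a hydrogen atom. As drawn, from left to right, this step is a Diels-Alder reaction of a 2-pyrone with an alkyne. Two bonds form, C2-C4 and C7-C5, and each joins an end of the diene unit C2, C3, C1, C7 to one alkyne carbon. Within that unit, C2-C3 drops to a single bond, as does C1-C7, and C3-C1 rises to a double bond. C4-C5 drops from a triple bond to a double bond. The product `CS[C:5]1=[CH:4][C@@:2]2(Cl)[CH:3]=[CH:1][C@@H:7]1OC2=O` is bicyclic, with C2 and C7 as bridgeheads. Three bridges of two atoms link them: C3 and C1, C4 and C5, and the carbonyl carbon with the ring oxygen. C2 has no hydrogen on it, and C7 has one. One level serves throughout, B3LYP-D3(BJ)/def2-SVP, and the energies are electronic; the structures are the gas-phase ones throughout, and a solvent model is laid on them in single-point calculations; barriers are heights above the separated molecules. This step has a barrier of 15.2 kcal/mol in the gas phase and one of 17.1 kcal/mol in a conductor-like polarizable continuum model of acetonitrile; that makes a shift of +1.9 kcal/mol. Among the steps counted for the class, 389 in all, the shifts centre on a median of +1.3 kcal/mol, with eight of ten inside +0.4 kcal/mol to +2.2 kcal/mol; this step, itself counted, lies within that span. As for a further step of this class, the barrier in the conductor-like model of acetonitrile is estimated as the one in the gas phase plus 1.3 kcal/mol, plus or minus 0.9 kcal/mol, the farthest that the span runs from its median; no error of a continuum model is in that margin, only the spread of the shift; the margin of this class is larger than half of its median shift (0.9 kcal/mol against 1.3 kcal/mol): in eight of ten counted steps the barrier shifts the same way, by +0.4 kcal/mol at one end and +2.2 kcal/mol at the other. For the step at hand, 15.2 kcal/mol plus 1.3 kcal/mol gives 16.5 kcal/mol, beside 17.1 kcal/mol computed in the conductor-like model of acetonitrile, a distance of 0.6 kcal/mol, inside the margin; had nothing been added, 1.9 kcal/mol would lie between the two.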